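Begin with the ring of atoms in which the bonds change, and keep the reaction as drawn in front of you: `CC[C:8](C)=[N+:7]=[N-:4].C[C:6]#[C:5]CO>>CC[C@:8]1(C)[N:7]=[N:4][C:6](C)=[C:5]1CO`. Which atoms are they? On the left stand two molecules, a diazo compound and an alkyne, and at the transition state five reacting atoms form a ring: C8, N7 and N4 from the diazo compound, C6 and C5 from the alkyne.

Now look at each molecule in turn. In the diazo compound, C8 carries a methyl and an ethyl group and is double-bonded to N7. N7 bears a formal plus charge, and N4, the end atom of the chain, bears a formal minus charge. In the alkyne, a triple bond joins C6 and C5; C6 carries a methyl group and C5 carries a hydroxymethyl group.

Where do the new bonds go? Read them off the product. C8 is joined to C5 there, and N4 is joined to C6. Two bonds form, then: C8-C5 and N4-C6. And the bonds that were already there? C8-N7 drops to a single bond. C5-C6, a triple bond on the left, is a double bond on the right. N7-N4 is drawn double on both sides.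

What do you get? Walk round the product ring: C8 to N7, N7 to N4, N4 to C6, C6 to C5, and C5 back to C8. That is a neutral ring of five atoms holding two double bonds. No atom leaves, and no formal charge remains. C8 now has four different neighbours: the methyl group, the ethyl group, N7 and C5. The methyl group on C6 and the hydroxymethyl group on C5 stay where they were.

How high is the barrier to this ring closure?

Energies are electronic, at B3LYP-D3(BJ)/def2-SVP; the barrier is counted from the complex of the two partners; each number in a solvent rests on single points at the gas-phase geometries and is set against the gas phase; 0.5 kcal/mol or less counts as about the same. For this step the calculation gives a barrier of 15.4 kcal/mol in the gas phase. In acetonitrile the conductor-like model raises the barrier by 0.3 kcal/mol and SMD raises it by 0.5 kcal/mol: both count as about the same as in the gas phase. In toluene the conductor-like model raises the barrier by 0.2 kcal/mol and SMD raises it by 0.5 kcal/mol: both count as about the same as in the gas phase. Acetonitrile and toluene leave the barrier about where the other does, 0.1 kcal/mol apart, both in the conductor-like model. Charges are IAO charges. The labelled atoms are C8, N7 and N4 of the diazo compound and C6 and C5 of the alkyne: at them C8-C5 and N4-C6 form, C8-N7 drops to a single bond and C5-C6 drops to a double bond. The labelled atoms bear 0.13 e less charge, whatever its sign, at the transition state than at the reactant end of the path. Take 100 steps computed alike whose labelled atoms bear over 0.10 e less charge, signs aside, at the transition state: acetonitrile in the conductor-like model lowers the barrier in 31 of them, leaves it about the same in 38 and raises it in 31; this step is among the 38 with about the same barrier; in SMD acetonitrile leaves this step's barrier about the same.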